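Two methyl groups and one aryl ring sit on or next to the reacting atoms of `COc1cccc(/[N:8]=[C:3](\C)[N-:7][N+:9]#[C:4]C)c1>>COc1cccc(-[n:8]2[c:4](C)[n:9][n:7][c:3]2C)c1`.

The step drawn here, read from left to right, is a ring closure of an N-imidoyl nitrile imine to a 4H-1,2,4-triazole.

What does the reactant hold at its two ends? It is an open chain of five atoms, C4, N9, N7, C3 and N8, and it is neutral overall. At one end, C4 carries a methyl group and a triple bond to N9, and N9 bears the formal positive charge. At the other end, N8 carries a phenyl ring with a methoxy group meta to it, and a double bond to C3. Between them, N7 bears the formal negative charge and joins N9 to C3, and C3 carries the other methyl group.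

Which bond is new? C4-N8 forms, between the two ends of the chain. It is the one bond that the drawing adds.

Which bonds change in order, with the product written in localised double bonds? C3-N8 drops to a single bond. N7-C3 rises to a double bond. C4-N9 passes from a triple to a double bond.

What does the product hold that the reactant lacks? It has a five-membered ring of three nitrogens and two carbons. N8 now bears two ring carbons beside its aryl ring. N7 and N9 stand side by side in the ring, each bonded to one ring carbon, and their formal charges are gone.

Geometries from B3LYP-D3(BJ)/def2-SVP; on them electronic energies in the gas phase, barriers from the reactant at its lowest located minimum. This step's barrier reads 5.0 kcal/mol at B3LYP-D3(BJ)/def2-SVP and 4.7 kcal/mol at B3LYP-D3(BJ)/def2-TZVP, a move by -0.3 kcal/mol. The moves of 65 steps computed alike in its class have the median -0.2 kcal/mol; between -0.5 kcal/mol and +0.2 kcal/mol fall eight of ten moves: this step lies inside that span. Little comes from the class's median move, -0.2 kcal/mol, so look to the allowance; take what B3LYP-D3(BJ)/def2-SVP gives for the barrier of a next step computed alike, add the class's median, and the result estimates the B3LYP-D3(BJ)/def2-TZVP barrier within an allowance of 0.4 kcal/mol: of the steps counted, eight of ten or more bear that out. Left as it stands, this step's 5.0 kcal/mol at B3LYP-D3(BJ)/def2-SVP lies 0.3 kcal/mol from its barrier at B3LYP-D3(BJ)/def2-TZVP; once the median is added the distance is 0.1 kcal/mol (the sum: 4.8 kcal/mol): within the allowance. This step belongs to the 65 steps counted.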